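In `O=C(c1cccc[c:4]1[N+:2]#[C-:6])C(F)(F)F>>O=C(c1cccc[c:4]1[C:6]#[N:2])C(F)(F)F`, what does it take to make C4-C6 and break C4-N2?

The step drawn here, read from left to right, is a rearrangement of an isocyanide to a nitrile.

C4-C6 is the new bond on the product side, and C4-N2 is the bond lost from the reactant side. On the left stands a benzene ring with two neighbouring substituents. C4 is the ring carbon that carries the isocyanide group, bound through its nitrogen N2. N2 is triple-bonded to C6; N2 bears a formal positive charge and C6 a formal negative charge. The ring carbon next to C4 carries a ketone carbonyl, whose carbon also bears a trifluoromethyl group. On the right stands the nitrile: C4 carries C6, and C6 is triple-bonded to N2. Neither C6 nor N2 has a formal charge on this side. On the left, C6 has N2 as its one bonded partner; on the right, N2 has C6 as its one bonded partner.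

Electronic energies in the gas phase are used throughout; by reaction energy is meant the difference between the reactant and the product, each at its lowest located minimum; the geometries come from B3LYP-D3(BJ)/def2-SVP and stay the same at both levels. This step's reaction energy is -19.6 kcal/mol at B3LYP-D3(BJ)/def2-SVP and -19.9 kcal/mol at ωB97M-V/def2-TZVP; the shift is -0.3 kcal/mol. For this class (192 counted steps), the shift has its median at -0.5 kcal/mol; -0.6 kcal/mol to -0.3 kcal/mol holds eight of ten; this step, one of those counted, lies at the upper end of that span. On a further step of the class, the reaction energy at ωB97M-V/def2-TZVP is estimated as the one at B3LYP-D3(BJ)/def2-SVP less 0.5 kcal/mol, allowing 0.2 kcal/mol, that span's farthest reach from its median; such a margin covers the move from one level to the other and says nothing of the error left at the second. Worked on this step, -19.6 kcal/mol less 0.5 kcal/mol makes -20.1 kcal/mol; the calculation at ωB97M-V/def2-TZVP has -19.9 kcal/mol; 0.2 kcal/mol apart, inside the margin.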